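A: Bonds to make and break, on this reaction: `c1coc([C@@H:2]2[CH:8]=[CH:4][O:3]2)n1>>c1coc(/[CH:2]=[CH:8]/[CH:4]=[O:3])n1`. O3-C2 breaks. O3-C4 rises to a double bond, C8-C2 rises to a double bond, and C4-C8 drops to a single bond.

B: What does that do to the ring?

A: The reactant has a four-membered ring of C2, C8, C4 and O3, with the oxazole ring attached at C2. Losing O3-C2 opens the four-membered ring, so the product is an open chain with C4 as the aldehyde carbon.

A: As drawn, from left to right, this step is a four-electron ring opening of a 2H-oxete.

B: Does the oxazole ring take part?

A: None of its bonds is among the four that change; those lie among C2, C8, C4 and O3.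

B: And C2 itself?

A: As drawn, it is a stereocentre in the reactant, carrying hydrogen, the oxazole ring, C8 and O3. In the product it carries hydrogen, the oxazole ring and C8, and C8-C2 is drawn as a trans double bond.

B: Where do the structures of the path come from?

A: The saddle point and the minima on both sides were optimised at B3LYP-D3(BJ)/def2-SVP. Every other level here is a single point on those geometries.

B: Then two questions. How high is the saddle point above the reactant at the level of the optimisation? And what do the other levels give on those geometries?

A: What follows is electronic energy at B3LYP-D3(BJ)/def2-SVP in the gas phase wherever nothing else is named, with each barrier counted from the reactant at its lowest located minimum. The step has a barrier of 18.0 kcal/mol in electronic energy above the reactant at its lowest located minimum at B3LYP-D3(BJ)/def2-SVP in the gas phase.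

B: Now the single points, one basis set after another.

A: For the two levels that keep the functional of the optimisation, the calculation gives a barrier of 17.1 kcal/mol in electronic energy above the reactant at its lowest located minimum at B3LYP-D3(BJ)/6-31G(d)//B3LYP-D3(BJ)/def2-SVP in the gas phase. Next comes a barrier of 16.3 kcal/mol in electronic energy above the reactant at its lowest located minimum at B3LYP-D3(BJ)/def2-TZVP//B3LYP-D3(BJ)/def2-SVP in the gas phase.

B: And the other functional?

A: There the step has a barrier of 26.1 kcal/mol in electronic energy above the reactant at its lowest located minimum at M06-2X/6-31G(d)//B3LYP-D3(BJ)/def2-SVP in the gas phase. Its second basis set brings a barrier of 25.4 kcal/mol in electronic energy above the reactant at its lowest located minimum at M06-2X/6-311+G(d,p)//B3LYP-D3(BJ)/def2-SVP in the gas phase.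

B: What about the energy of the product against the reactant, in the same order of levels?

A: The optimisation level itself gives a reaction energy of -35.9 kcal/mol in electronic energy between the separate, relaxed molecules of the two sides at B3LYP-D3(BJ)/def2-SVP in the gas phase. The two single points that keep its functional give a reaction energy of -36.1 kcal/mol in electronic energy between the separate, relaxed molecules of the two sides at B3LYP-D3(BJ)/6-31G(d)//B3LYP-D3(BJ)/def2-SVP in the gas phase and a reaction energy of -37.2 kcal/mol in electronic energy between the separate, relaxed molecules of the two sides at B3LYP-D3(BJ)/def2-TZVP//B3LYP-D3(BJ)/def2-SVP in the gas phase. The remaining two levels give a reaction energy of -30.0 kcal/mol in electronic energy between the separate, relaxed molecules of the two sides at M06-2X/6-31G(d)//B3LYP-D3(BJ)/def2-SVP in the gas phase and a reaction energy of -31.0 kcal/mol in electronic energy between the separate, relaxed molecules of the two sides at M06-2X/6-311+G(d,p)//B3LYP-D3(BJ)/def2-SVP in the gas phase.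

B: Back to the barrier. What is the shift at each level, against the level of the optimisation?

A: Take them in the same order. Set against B3LYP-D3(BJ)/def2-SVP, B3LYP-D3(BJ)/6-31G(d)//B3LYP-D3(BJ)/def2-SVP moves the barrier, counted from the reactant at its lowest located minimum, by 0.9 kcal/mol, which counts as about the same, both in electronic energy in the gas phase.

B: The next basis set?

A: Set against B3LYP-D3(BJ)/def2-SVP, B3LYP-D3(BJ)/def2-TZVP//B3LYP-D3(BJ)/def2-SVP lowers the barrier, counted from the reactant at its lowest located minimum, by 1.7 kcal/mol, both in electronic energy in the gas phase.

B: And the other functional, with its two basis sets?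

A: Set against B3LYP-D3(BJ)/def2-SVP, M06-2X/6-31G(d)//B3LYP-D3(BJ)/def2-SVP raises the barrier, counted from the reactant at its lowest located minimum, by 8.1 kcal/mol, both in electronic energy in the gas phase. Then the last level: set against B3LYP-D3(BJ)/def2-SVP, M06-2X/6-311+G(d,p)//B3LYP-D3(BJ)/def2-SVP raises the barrier, counted from the reactant at its lowest located minimum, by 7.4 kcal/mol, both in electronic energy in the gas phase.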